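The step `[N-:1]=[N+:8]=[O:4].CC(C)O[CH:6]=[CH2:9]>>CC(C)O[C@@H:6]1[N:1]=[N:8][O:4][CH2:9]1` has to make two bonds, O4-C9 and N1-C6, and breaks none outright. As drawn, from left to right, this step is a 1,3-dipolar cycloaddition of nitrous oxide to an alkene. The left side holds two molecules. In nitrous oxide, as drawn, N8 bears the positive formal charge and stands between N1, which bears the negative one, and O4, with a double bond to each. The other molecule is isopropyl vinyl ether, in which C6 is joined by a double bond to C9, a methylene end. The right side is one neutral molecule, a ring of five atoms in the order C6, N1, N8, O4, C9, with a double bond between N1 and N8. O4-N8 drops to a single bond, and C9-C6 drops to a single bond. C6 bears the isopropoxy group and one hydrogen, and it is a stereocentre with its configuration drawn; C9 bears two hydrogens. The geometries come from B3LYP-D3(BJ)/def2-SVP and stay the same at both levels; all energies are electronic energies in the gas phase; by reaction energy is meant the difference between the separate, relaxed molecules of the two sides. At M06-2X/def2-TZVP this step's reaction energy is -7.4 kcal/mol; at ωB97M-V/def2-TZVP it is -9.8 kcal/mol: a shift of -2.4 kcal/mol. Over 152 counted steps of this class, the shift has a median of -2.5 kcal/mol, eight of ten from -3.0 kcal/mol to -1.8 kcal/mol; this step, one of those counted, lies inside that span. For a further step in this class, its reaction energy at M06-2X/def2-TZVP less 2.5 kcal/mol stands for the one at ωB97M-V/def2-TZVP, usually to within 0.7 kcal/mol, that span's farthest reach from its median; the margin tells how well the one level can stand in for the other in this class, not how accurate either is. Worked on this step, -7.4 kcal/mol less 2.5 kcal/mol makes -9.9 kcal/mol, where ωB97M-V/def2-TZVP gives -9.8 kcal/mol, a gap of 0.1 kcal/mol, inside the margin.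

How often such an estimate holds was counted on some computed cases of the class; for further cases it may hold less often.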